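`C=[C:5](C)[CH:6](ON)[OH:3]`

The question: what does exchanging the aminooxy group on C6 of `C=[C:5](C)[CH:6]([OH:3])ON` for the triazan-2-yl group of `C=C(C)C(O)N(N)N` do to the barrier of their fragmentation and to its transition state?

As drawn, C6 carries the hydroxyl oxygen O3, one hydrogen, the alkene carbon C5 and the varied group. The aminooxy group is bound to C6 through its oxygen, the triazan-2-yl group through its central nitrogen, which bears two amino groups. In both reactions H3 passes from O3 to C5: H3-O3 breaks, C5-H3 forms, C5-C6 breaks and C6-O3 rises to a double bond, and the reacting atoms form a ring of four atoms at the transition state. The products are `C=[CH:5]C` with `NO[CH:6]=[O:3]` for the aminooxy member and with `NN(N)[CH:6]=[O:3]` for the triazan-2-yl member. The varied group sits on a reacting atom: C6 loses its bond to C5.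

The forecaster pictured C6 acquiring carbonyl character on the way to the transition state. The forecaster reasoned that a lone pair on the atom attached to C6 should ease that change and lower the barrier. The forecaster judged that nitrogen would donate into the developing carbonyl more strongly than oxygen. The neighbouring nitrogens in each group were expected to blunt that contrast without reversing it. The forecaster concluded that the triazan-2-yl member would have the lower barrier. The forecaster guessed a figure for the gap as well.

Barriers are counted from the minimum at the reactant end of the path; unless something else is named they are given in electronic energy, in the gas phase, at ωB97M-V/def2-TZVP//B3LYP-D3(BJ)/def2-SVP. The blind forecast that the triazan-2-yl member would have the lower barrier holds: the barrier in electronic energy above the minimum at the reactant end of the path at ωB97M-V/def2-TZVP//B3LYP-D3(BJ)/def2-SVP in the gas phase for the triazan-2-yl member, 72.8 kcal/mol, is lower than that for the aminooxy member, 76.0 kcal/mol. On the size of the gap, the blind forecast of 4.0 kcal/mol for the gap by which the triazan-2-yl member would lie below the other, both barriers taken in electronic energy above the minimum at the reactant end of the path at ωB97M-V/def2-TZVP//B3LYP-D3(BJ)/def2-SVP in the gas phase, came out 0.8 kcal/mol too large, which counts as a hit. In the calculation, the barrier in electronic energy above the minimum at the reactant end of the path at ωB97M-V/def2-TZVP//B3LYP-D3(BJ)/def2-SVP in the gas phase of the aminooxy member lies 3.2 kcal/mol above that of the triazan-2-yl member.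

The two transition states come next, bond by bond. Charges are IAO charges and bond orders are Wiberg bond orders in the IAO basis, at B3LYP-D3(BJ)/def2-SVP. The group stands on C6. The bond to ask about at that atom is C5-C6. The share of its change in bond order that C5-C6 has made at the transition state of the triazan-2-yl member, 72%, is larger than that at the transition state of the aminooxy member, 57%. The hydroxyl sits on the same carbon, and the next bond to ask about is H3-O3. The share of its change in bond order that H3-O3 has made at the transition state of the triazan-2-yl member, 50%, is smaller than that at the transition state of the aminooxy member, 64%. For the new bond to C5, the two members are about the same in the share of its change in bond order that C5-H3 has made and the charge on H3, all at the transition state.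

Each member's bonds can also be set against one another. At the transition state of the aminooxy member, C5-H3 is less advanced than H3-O3, and at the transition state of the aminooxy member, C5-C6 is further along than C5-H3. At the transition state of the triazan-2-yl member, C5-C6 is further along than C5-H3, and at the transition state of the triazan-2-yl member, C5-C6 is further along than H3-O3.

The charges on C6, O3 and C5 come next. The charge on C6 at the transition state of the triazan-2-yl member, 0.32 e, is more negative than that at the transition state of the aminooxy member, 0.41 e. The charge on O3 at the transition state of the aminooxy member, -0.59 e, is more negative than that at the transition state of the triazan-2-yl member, -0.54 e, and the charge on C5 at the transition state of the triazan-2-yl member, -0.26 e, is more negative than that at the transition state of the aminooxy member, -0.19 e. As for the position on the path, the transition state is central in both members. The ends of the two paths remain: the reaction energy in electronic energy between the minima at the two ends of the path at ωB97M-V/def2-TZVP//B3LYP-D3(BJ)/def2-SVP in the gas phase for the triazan-2-yl member, -4.4 kcal/mol, and that for the aminooxy member, -3.8 kcal/mol, are about the same.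

Which change in bond order goes with the barrier in this pair?

In this pair the lower barrier in electronic energy above the minimum at the reactant end of the path at ωB97M-V/def2-TZVP//B3LYP-D3(BJ)/def2-SVP in the gas phase goes with the smaller share of its change in bond order that H3-O3 has made at the transition state.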